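`C/[CH:1]=[N:9]/[O:2][C:4](=O)O`

The bond to be made, C4-N9, and the bond to be broken, C4-O2, carry their labels in `C/[CH:1]=[N:9]/[O:2][C:4](=O)O>>C/[CH:1]=[N+:9](/[O-:2])[C:4](=O)O`. The steps of one class all share one pattern of changing bonds between the same elements; in this step a carbon-nitrogen bond forms and a carbon-oxygen bond breaks; the members are steps that start from one molecule, taken from two public data sets and computed anew. In the steps of one class the same bonds change and the same ones share an atom; the members have at most 10 non-hydrogen atoms. The reactant is the oxime of acetaldehyde with a carboxyl group on its oxygen atom, and the product is an isomer of it, a nitrone. C1 carries a methyl group and one hydrogen, and a double bond C1-N9 joins it to the nitrogen. N9 has two neighbours in the reactant, C1 and O2, and holds no formal charge. O2 is the bridge between N9 and C4, with a single bond to each. C4 is the carboxyl carbon: beside O2 it holds a carbonyl oxygen, by a double bond, and a hydroxyl group. This carboxyl group passes from O2 to the neighbouring atom N9: C4-O2 breaks and C4-N9 forms in the same step. At the saddle point C4, O2 and N9 form a three-membered ring, and C1 lies outside it. In the product N9 bears C4 as its new third substituent and a formal positive charge, and O2, now a terminal oxygen, bears a formal negative charge. Gas phase, electronic energies, barriers from the minimum at the reactant end of the path; the geometries come from B3LYP-D3(BJ)/def2-SVP. This step's barrier is 46.5 kcal/mol at M06-2X/def2-TZVP and 46.6 kcal/mol at ωB97M-V/def2-TZVP: it moves by +0.1 kcal/mol. Of its class 120 steps are computed alike: for them that move has a median of -2.3 kcal/mol, and eight of ten lie between -3.1 kcal/mol and -0.2 kcal/mol: this step lies over the upper end of that span. The rule to carry over to a next step of this class computed alike: barrier at M06-2X/def2-TZVP plus the class's median gives the barrier at ωB97M-V/def2-TZVP, within 2.1 kcal/mol for eight of ten or more of the steps counted. For this step the sum of 46.5 kcal/mol and the median is 44.2 kcal/mol; the barrier at ωB97M-V/def2-TZVP is 46.6 kcal/mol, 2.4 kcal/mol away, outside the allowance; without the median the distance is 0.1 kcal/mol; on this step the median added makes the miss larger, not smaller. This step belongs to the 120 steps counted.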